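`C[Si](C)(C)C[C:7]#[N+:6][CH-:5][C:3](C(F)(F)F)=[O:8]`

What changes, bond by bond, between the two sides of this step? Start with the drawing, where a trifluoromethyl group sits on C3 and a trimethylsilylmethyl group sits on C7: `C[Si](C)(C)C[C:7]#[N+:6][CH-:5][C:3](C(F)(F)F)=[O:8]>>C[Si](C)(C)C[c:7]1[n:6][cH:5][c:3](C(F)(F)F)[o:8]1`. The step drawn here, read from left to right, is a ring closure of a C-acyl nitrile ylide to an oxazole.

On the left stands one open-chain molecule, `C[Si](C)(C)C[C:7]#[N+:6][CH-:5][C:3](=[O:8])C(F)(F)F`. Its reacting atoms lie along a single chain. C7 is triply bonded to N6, and N6 carries a formal positive charge. C5 carries a formal negative charge and one hydrogen. C3 is the carbon of a carbonyl group, doubly bonded to O8, the oxygen at the far end of the chain.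

On the right stands again one molecule, `C[Si](C)(C)C[c:7]1[n:6][cH:5][c:3](C(F)(F)F)[o:8]1`, an uncharged five-membered ring that holds one oxygen and one nitrogen. The one new bond is C7-O8, which joins the two ends of the chain and closes the ring. O8 is now bonded to both C3 and C7. No bond is drawn as broken outright; the other changes are changes of bond order. Write the ring with localised double bonds and three of them can be read off: C7-N6 drops to a double bond, C5-C3 rises to a double bond, and C3-O8 drops to a single bond. The two formal charges of the left side are gone on the right.

A single level serves throughout, B3LYP-D3(BJ)/def2-SVP in the gas phase, for geometries and harmonic frequencies too; the class is one in which one molecule becomes another; both reaction energies are differences between the reactant and the product, each at its lowest located minimum, product side less reactant side; free energies are for ideal gases at 298.15 K, each species at 1 atm; the entropy term of a correction is minus that temperature times the change of entropy, so a loss of entropy gives it a plus sign. The correction of this step is +2.3 kcal/mol: its reaction energy is -31.5 kcal/mol in electronic energy and -29.2 kcal/mol in free energy. By itself the entropy term is +1.0 kcal/mol: no molecule is gained or lost, so almost none of the free motion becomes vibration, or vibration free motion; zero-point energy and thermal enthalpy make up the other +1.3 kcal/mol of the correction. Class aside, over 17,607 computed steps in which one molecule becomes another, none larger than 26 non-hydrogen atoms, the corrections centre on a median of +0.1 kcal/mol, with four in five between -1.6 kcal/mol and +3.1 kcal/mol; for any such step of a class not counted here the rule by the count of molecules lets the electronic reaction energy stand as the estimate; margin 3.0 kcal/mol. +4.0 kcal/mol is the median correction of 54 counted steps of this one class; four in five of them lie from +2.9 kcal/mol to +4.7 kcal/mol; the step told here stands under that range. The class's own rule puts the reaction energy in free energy of a further step of the class at its electronic reaction energy plus 4.0 kcal/mol, margin 1.1 kcal/mol, that range's farthest reach from its median, which covers at least four in five of the counted steps; the margins told here describe the correction's spread, not the reaction energy's accuracy. Worked on this step, the rule by the count of molecules keeps -31.5 kcal/mol; the calculation has -29.2 kcal/mol; the two lie 2.3 kcal/mol apart, inside the count's margin of 3.0 kcal/mol. By the class's median, -31.5 kcal/mol plus 4.0 kcal/mol, the estimate for this step is -27.5 kcal/mol: a gap of 1.7 kcal/mol to the computed -29.2 kcal/mol, outside the class's margin of 1.1 kcal/mol; the nearer estimate is the class's. On the same geometries the more reliable ωB97M-V/def2-TZVP gives this step an electronic reaction energy of -39.4 kcal/mol.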